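`CC(C)(C)[N+:8]([BH3-:9])=[C:2](C)C>>CC(C)(C)[N:8]([BH2:9])[CH:2](C)C`

`COc1ccc([N+:8]([BH3-:9])=[C:2](C)C)cc1>>COc1ccc([N:8]([BH2:9])[CH:2](C)C)cc1`

The two reactions shown share their class: either one, taken from left to right as drawn, is a hydride shift from boron to carbon in the Lewis adduct of a borane and an imine.

The group on N8 is the one change between the two structures, and it sits on that atom on both sides of each reaction, directly on an atom whose bonds change. In the tert-butyl member N8 carries a quaternary carbon with three methyl groups. In the 4-methoxyphenyl member N8 carries a benzene ring, and the methoxy group stands further off, on the ring carbon opposite the one bonded to N8. On the left-hand side of either reaction stands a single molecule, the adduct: B9 bears three hydrogens, H9 among them, and a formal negative charge; N8 bears a formal positive charge, is bonded to B9 and is double-bonded to C2; C2 bears two methyl groups. On the right-hand side stands a single neutral molecule, with two hydrogens on B9 and with C2 now part of an isopropyl group attached to N8. For both members the right-hand side has one new bond, H9-C2, which forms. B9-H9 breaks, and C2-N8 drops to a single bond. The two formal charges are gone.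

Either member's reaction energy is a difference between the reactant and the product, each at its lowest located minimum: right-hand side less left-hand side; lower means more negative or less positive, and a lower member is named only where the two differ by more than 1.0 kcal/mol; what is compared throughout is the electronic reaction energy at B3LYP-D3(BJ)/def2-SVP; the structures of reactants and products were optimised once, in the gas phase, and both media use them.

In the gas phase the tert-butyl member shows a reaction energy of -30.1 kcal/mol, the 4-methoxyphenyl member one of -23.9 kcal/mol: a difference of 6.2 kcal/mol, and the tert-butyl member lies lower.

For the reaction energy in a conductor-like polarizable continuum model of toluene the calculation returns -26.6 kcal/mol for the tert-butyl member and -20.2 kcal/mol for the 4-methoxyphenyl member: a difference of 6.4 kcal/mol, and the tert-butyl member lies lower.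

The difference, the 4-methoxyphenyl member's reaction energy less the tert-butyl member's, is what a formal exchange would cost or give: the 4-methoxyphenyl member's reaction forwards together with the tert-butyl member's backwards.

From the gas phase to the conductor-like model of toluene, +3.5 kcal/mol is the shift of the tert-butyl member's reaction energy and +3.7 kcal/mol that of the 4-methoxyphenyl member's; the difference reads +6.2 kcal/mol in the gas phase and +6.4 kcal/mol in the conductor-like model of toluene and so changes by 0.2 kcal/mol.

From 80 reactions of this class 115 pairs were formed and counted: signs aside, the median is 3.0 kcal/mol for a reaction energy's shift and 0.4 kcal/mol for a difference's change, and 0.6 kcal/mol bounds the change in eight pairs out of ten; 79 pairs can be ranked in the gas phase, and in the conductor-like model of toluene the ranking is unchanged in 72, reversed in none and lost, as too close, in 7; this pair is part of that count.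

If the pair is a new one of this class, the difference in the conductor-like model of toluene can be put equal to the one in the gas phase, a rule that is off by 0.6 kcal/mol or less eight times out of ten; of the 79 ranked pairs the ranking survives in 72; for a single reaction energy the median shift is 3.0 kcal/mol, two times the difference's 0.4 kcal/mol or more; agreement between the two settings is counted; the accuracy of the continuum model is a separate matter.

Carried over unchanged, this pair's difference would be off by 0.2 kcal/mol, within the 0.6 kcal/mol allowed; and the tert-butyl member keeps the lower reaction energy from the gas phase to the conductor-like model of toluene.

How often such an estimate holds was counted on some computed cases of the class; for further cases it may hold less often.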